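The question is how high the barrier of the step `[CH2:4]=[N+:5]=[N-:2].C[C:8](C)=[CH:1]Oc1ccccc1>>C[C:8]1(C)[CH2:4][N:5]=[N:2][C@H:1]1Oc1ccccc1` stands and what its transition state looks like. The forecaster saw the structures, the bonds that change, the level and the medium, and it saw no number of the calculation.

The step drawn here, read from left to right, is a 1,3-dipolar cycloaddition of a diazo compound to an alkene.

Partner A is `[CH2:4]=[N+:5]=[N-:2]`, which bears N2, C4 and N5, and partner B is `C[C:8](C)=[CH:1]Oc1ccccc1`, which bears C1 and C8. In the drawing, C4 is the methylene end of the diazo compound, N5 is its central nitrogen and N2 is its terminal nitrogen. C1 bears the phenoxy group and one hydrogen, while C8 bears two methyl groups. Two bonds form, C4-C8 and N2-C1, and these close a five-membered ring of C1, C8, C4, N5 and N2. C4-N5 drops to a single bond, and C8-C1 drops to a single bond.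

The forecaster reasoned that the phenoxy group and the two methyl groups would make the alkene electron rich. It judged that the carbon end of the diazo compound would be nucleophilic as well, so that this pairing would be electronically mismatched. The two methyl groups should also make the approach to C8 costly. The forecaster concluded that both factors would push the barrier up. On the geometry, the forecaster thought that the interaction between C4 and C8 would drive the step. It reasoned that the methyl groups on C8 would keep C4 at a distance, and it argued that the nitrogen end would cost less to compress. The forecaster concluded that N2-C1 should be the shorter of the two forming bonds at the saddle point, which would make the transition state asynchronous. The forecaster pictured both bonds still distant from their final lengths and the alkene only partly pyramidalized, and it expected a transition state in the middle of the path.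

For the calculation, energies are given in free energy (harmonic, 1 M) at ωB97M-V/def2-TZVP//B3LYP-D3(BJ)/def2-SVP in the gas phase and a barrier is counted from the complex of the two partners, unless something else is named. The path runs in one stage.

How high is the step? On the geometries optimised at B3LYP-D3(BJ)/def2-SVP, the saddle point's and those of the minima on both sides, the barrier in free energy (harmonic, 1 M) above the complex of the two partners in the gas phase comes to 27.5 kcal/mol at B3LYP-D3(BJ)/def2-SVP, 29.2 kcal/mol at M06-2X/6-31G(d), 31.6 kcal/mol at M06-2X/def2-TZVP, 26.8 kcal/mol at PBE0-D3(BJ)/def2-SVP and 30.3 kcal/mol at ωB97M-V/def2-TZVP. The blind forecast of 32.0 kcal/mol for the barrier in free energy (harmonic, 1 M) above the complex of the two partners at ωB97M-V/def2-TZVP//B3LYP-D3(BJ)/def2-SVP in the gas phase was 1.7 kcal/mol too high, which counts as a hit. Across the whole step, the calculation arrives at a reaction energy of -23.5 kcal/mol at ωB97M-V/def2-TZVP//B3LYP-D3(BJ)/def2-SVP in the gas phase, in free energy (harmonic, 1 M), between the minima at the two ends of the path.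

Now the geometry of the saddle point. The optimised structure has C4-C8 measuring 2.20 Å at the transition state. The forecast of 2.45 Å for C4-C8 was 0.25 Å too long. For the other new bond, the same structure shows N2-C1 measuring 2.38 Å. The forecast of 2.25 Å for N2-C1 was 0.13 Å too short, which counts as a hit. But the forecast that N2-C1 would be the shorter of the two forming bonds does not hold: C4-C8 is shorter at the saddle point. For comparison, the path ends with C4-C8 measuring 1.54 Å at the product end of the path and N2-C1 measuring 1.50 Å.

What remains is the position of the transition state on the path. Bond orders are Wiberg bond orders in the IAO basis and charges are IAO charges, at B3LYP-D3(BJ)/def2-SVP. The saddle point carries a bond order of 0.36 for C4-C8 at the transition state and a bond order of 0.27 for N2-C1. The bonds that the partners bring along stand at a bond order of 1.29 for C4-N5, a bond order of 1.48 for C8-C1 and a bond order of 2.26 for N5-N2. In terms of progress, C4-C8 stands at 37% of its change in bond order, and N2-C1 stands at 29% of its change in bond order. Over both, the two forming bonds have made 33% of their change in bond order on average. The blind forecast that the transition state would be central does not hold: this is an early transition state.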